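Let us put on the board what the forecaster could see, and what not. It had the two drawings, `CN(C)C(=O)[C@@H:7]1[CH:5]=[CH:3][CH:8]=[CH:4]C1` going to `CN(C)C(=O)C1=CC=CCC1`, the bonds that change, the level and the medium. It had no number from the calculation.

We read the drawings ourselves. The reactant is a six-membered ring with two double bonds, and the dimethylamide group sits on C7, a saturated ring carbon that also carries H7. From C7 the chain runs through C5, C3 and C8 to C4. H7-C7 breaks and H7-C4 forms. C7-C5 rises to a double bond. C5-C3 drops to a single bond. C3-C8 rises to a double bond. C8-C4 drops to a single bond. In the product C7 belongs to the diene and still bears the amide carbonyl.

Now the forecast. The forecaster pictured the hydrogen passing from one end of the five-carbon chain to the other in a closed-shell cyclic arrangement. The forecaster reasoned that the carbonyl would become conjugated with the diene only in the product, so that the step should be downhill. It reasoned that this driving force should take something off the barrier typical of such ring shifts. The forecaster argued that the carbonyl would also spread out the radical character developing at C7, and that this should ease the breaking of the bond to hydrogen. For the geometry, the forecaster expected the hydrogen roughly midway between its two carbons. Because it thought the step downhill, it expected the breaking bond to be somewhat less stretched than the forming one. To the forecaster both bonds would be of comparable extension, and its guess for the look of the transition state was central.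

We turn to the calculation, and we begin with the geometry. At the start the optimised structure has H7-C7 measuring 1.11 Å at the reactant end of the path. At the saddle point we find H7-C7 measuring 1.52 Å at the transition state. For this breaking bond, the forecast of 1.40 Å for H7-C7 came out 0.12 Å too short, which counts as a hit. On the other side of the hydrogen the saddle point shows H7-C4 measuring 1.53 Å. The forecast of 1.48 Å for H7-C4 came out 0.05 Å too short, which counts as a hit. When the hydrogen has arrived, the structure has H7-C4 measuring 1.11 Å at the product end of the path.

How far have the bonds come at that point? A word on the terms: the bond orders are of Wiberg's kind, in the IAO basis and the charges are IAO charges. The hydrogen keeps an H7-C7 bond order of 0.43 at the transition state and has an H7-C4 bond order of 0.42. Around the carbon chain we read a C7-C5 bond order of 1.33, a C5-C3 bond order of 1.48 and a C3-C8 bond order of 1.42. The remaining link shows a C8-C4 bond order of 1.41. In terms of progress, on average the two forming and breaking bonds stand at 49% of their change in bond order. The analysis also returns a synchronicity of 0.93 at the transition state, and along the path the bonds change in one stage. On where the saddle point lies along the way, the blind forecast that the transition state would be central holds: this is a central transition state.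

The energies are left. Our convention for them: barriers are counted from the minimum at the reactant end of the path; unless something else is named they are given in free energy (low modes after Grimme, 1 atm), in the gas phase, at B3LYP-D3(BJ)/def2-SVP. From one end of the path to the other the calculation finds a reaction energy in free energy (low modes after Grimme, 1 atm) between the minima at the two ends of the path at B3LYP-D3(BJ)/def2-SVP in the gas phase that comes to -3.0 kcal/mol. The surroundings come next: going from the gas phase to a conductor-like polarizable continuum model of toluene at B3LYP-D3(BJ)/def2-SVP, in electronic energy, moves the barrier, counted from the reactant at its lowest located minimum, by 0.1 kcal/mol, which counts as about the same. Likewise, going from the gas phase to a conductor-like polarizable continuum model of acetonitrile at B3LYP-D3(BJ)/def2-SVP, in electronic energy, moves the barrier, counted from the reactant at its lowest located minimum, by 0.2 kcal/mol, which counts as about the same. With another functional on the same geometries we get a barrier in free energy (low modes after Grimme, 1 atm) above the minimum at the reactant end of the path at ωB97M-V/def2-TZVP//B3LYP-D3(BJ)/def2-SVP in the gas phase that comes to 38.7 kcal/mol. The climb that was asked for is a barrier in free energy (low modes after Grimme, 1 atm) above the minimum at the reactant end of the path at B3LYP-D3(BJ)/def2-SVP in the gas phase that comes to 36.5 kcal/mol. As to that height, the blind forecast of 33.0 kcal/mol for the barrier in free energy (low modes after Grimme, 1 atm) above the minimum at the reactant end of the path at B3LYP-D3(BJ)/def2-SVP in the gas phase came out 3.5 kcal/mol too low.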